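Which bonds have to be made and broken in `[BH3-:4][NH3+:5].C[C:2](Cc1ccccn1)=[O:1]>>[BH2:4][NH2:5].C[C@H:2](Cc1ccccn1)[OH:1]`? Two bonds form, H5-O1 and H4-C2, and two bonds break, H5-N5 and B4-H4. The step drawn here, read from left to right, is a transfer of two hydrogens from an amine borane to a carbonyl group.

Which molecule gives up the hydrogens? It is `[BH3-:4][NH3+:5]`, ammonia borane, with boron B4 and nitrogen N5 joined by a single bond. As drawn, B4 carries a formal negative charge and three hydrogens, and N5 carries a formal positive charge and three hydrogens. H4 is one of the three on B4, and H5 is one of the three on N5. Each of these two atoms bears hydrogens and its partner across the boron-nitrogen bond, and nothing else.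

Which molecule takes them up? It is the ketone `C[C:2](=[O:1])Cc1ccccn1`. C2 is its carbonyl carbon, double-bonded to O1. On one side C2 bears a methyl group, and on the other a methylene group. That methylene group links C2 to a pyridine ring, at the ring carbon next to the ring nitrogen. The ring has six atoms, one of them nitrogen.

Where does each hydrogen go? H4 passes from B4 to C2, and H5 passes from N5 to O1. The hydrogen on boron thus ends on carbon, and the hydrogen on nitrogen ends on oxygen. In the same step, C2-O1 drops to a single bond.

What becomes of the ketone? It leaves as `C[C@@H:2]([OH:1])Cc1ccccn1`, a secondary alcohol. C2 now bears the methyl group, the methylene group, the former H4 and O1, and O1 bears the former H5. These four different groups make C2 a stereocentre, and the product is drawn with one defined configuration at it. The methyl group, the methylene group and the pyridine ring pass through the step as drawn at the start.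

What becomes of the amine borane? It leaves as `[BH2:4][NH2:5]`, with two hydrogens on B4 and two on N5. Both atoms carry no formal charge in this drawing, and they remain joined to each other.

A bond's progress is the share made of its change in Wiberg bond order from end to end of the path; the energies, electronic, in the gas phase, at B3LYP-D3(BJ)/def2-SVP, count from the complex of the two partners. 16.6 kcal/mol up to the saddle point, -7.3 kcal/mol from end to end of the path. The saddle point has H5-O1 at 1.33 Å (bond order 0.32), H4-C2 at 1.41 Å (bond order 0.40), H5-N5 at 1.17 Å (bond order 0.58) and B4-H4 at 1.35 Å (bond order 0.53).

38%: so far, on the mean, the four forming and breaking bonds have come at the saddle point; over 97 steps of the class, computed alike, the median is 38%, and the middle eight tenths run from 35% to 41%: this step lies inside that span. Cut in two at their median reaction energy, -15.3 kcal/mol, these steps stand so: the more downhill half has its saddle points at a median of 38%, the other half at 39%: within a point of each other: in this class the two halves do not part; this step is of the less downhill half. Three classes computed alike, in the order of their median reaction energies, each with that median and with the median of how far the bonds have come at its saddle points: an epoxidation of an alkene by a peracid (the Prilezhaev reaction), 120 steps: -52.6 kcal/mol, 28%; this step's class, 97 steps: -15.3 kcal/mol, 38%; a [1,7]-sigmatropic hydrogen shift, 67 steps: -3.7 kcal/mol, 49%. A next step of this step's class has 3 points to allow for around the class's median: eight of ten or more of its steps keep within that.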